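`c1(c(F)[c:2]([c:6](c(c1F)F)F)[C:9](=[O:3])[N:5]([CH:4]1CC1)[CH2:1][c:8]1ccc(c[cH:7]1)C(=O)NO)F`

Look first at the rings: a benzene ring, a cyclopropane ring and a fully fluorinated benzene ring. The methylene carbon C1 joins the benzene ring at C8 to the amide nitrogen N5, C4 of the cyclopropane ring sits on N5, and the carbonyl carbon C9 links N5 to C2 of the fluorinated ring. Opposite C8, the benzene ring carries a hydroxamic acid group.

`c1(c(F)[c:2]([c:6](c(c1F)F)F)[C:9](=[O:3])[N:5]([CH:4]1CC1)[CH2:1][c:8]1ccc(c[cH:7]1)C(=O)NO)F`

What moves here? What happens here is a turn around the bond from carbon to nitrogen of a tertiary amide. The bond to watch, then, is C9-N5, and you can follow it through O3 on one side and C1 and C4 on the other. The neural network potential OrbMol v2 yielded both energies and geometries.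

A forecaster was given a note on the starting form, the drawing and the kind of step, and no number. The forecaster reasoned that turning C9-N5 broke the donation of the nitrogen lone pair into the carbonyl, and that at the top N5 pyramidalised while the axis stretched toward the length of a single bond. The fluorinated ring, held out of the carbonyl plane by its ortho fluorines, was thought to make C9 hungrier for that lone pair and to push the barrier up. Crowding between the groups on N5 and the aryl ring, partly relieved on rotation, was taken to pull the barrier down a little, and the cyclopropyl was judged to count for little. The forecaster therefore set this amide a little above the usual gas-phase figure for tertiary benzamides. At the outset, the forecaster reasoned, C1 lay beside the fluorinated ring and allowed attractive stacking between the electron-rich and electron-poor rings. At the finish the cyclopropyl took that place and won only a little relief, which left the end somewhat above the start.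

Now turn to the calculation. At the outset C4 stands on the side of O3, and at the finish C1 does. At the top the torsion angle O3-C9-N5-C1 comes to 73°; it is about 165° at the outset and about -10° at the finish. The torsion O3-C9-N5-C4 runs from about 0° at the outset to -56° at the top and to about -170° at the finish. At the top C4 and C1 straddle the carbonyl plane and lean toward O3. C9-N5 measures 1.43 Å at the top, against 1.36 Å at the outset and 1.36 Å at the finish. The total of the bond angles around N5 goes from 358° at the outset to about 340° at the top and to 358° at the finish. The guess for the axis at the saddle point, 1.44 Å, proved 0.01 Å too long. Just one of the two paths over the top was followed.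

What else moves? C8-C1 turns as well on the way, and C9-C2 turns as well on the way. The dihedral angle C7-C8-C1-N5 passes from about -160° through -89° at the top to about -115°. The departure from flat about C9-C2 is about 70° at the outset, about 40° at the top and about 75° at the finish.

The measure is gas-phase electronic energy, from the starting minimum, save where noted. You climb a barrier of 17.2 kcal/mol in electronic energy. A single initial conformer lies behind the barrier. The guess for the barrier in electronic energy, 17.0 kcal/mol, lay 0.2 kcal/mol too low. The same climb takes a free energy barrier of 17.4 kcal/mol at 298 K and one atmosphere (Grimme's treatment of low modes).

Where does the step end? The step ends 2.6 kcal/mol below its start in electronic energy. In free energy at 298 K the end lies at -2.5 kcal/mol against the start. From there the molecule faces a return barrier of 19.8 kcal/mol in electronic energy. OrbMol v2 mimics ωB97M-V in def2-TZVPD. The guess of 1.0 kcal/mol for the end minus the start in electronic energy lay 3.6 kcal/mol too high.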